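In `Fc1cccc([N:6]=[N+:2]=[N-:9])c1` the chain of three nitrogens, N6, N2 and N9, is attached through N6 to a benzene ring, and a fluorine stands meta to that attachment. N9 is the free end of the chain and carries the formal negative charge, and N2 carries the formal positive one. In `C/[CH:7]=[CH:8]\[N+](=O)[O-]` the double bond joins C7, which bears a methyl group, to C8, which bears the nitro group; each of these two carbons also has one hydrogen. The step is drawn as `Fc1cccc([N:6]=[N+:2]=[N-:9])c1.C/[CH:7]=[CH:8]\[N+](=O)[O-]>>C[C@@H:7]1[N:9]=[N:2][N:6](c2cccc(F)c2)[C@@H:8]1[N+](=O)[O-]`. The step drawn here, read from left to right, is a 1,3-dipolar cycloaddition of an azide to an alkene. N6 ends up on C8 and N9 on C7, so N6-C8 and N9-C7 are the two bonds that form, and the drawn product has a ring of five atoms: N6, N2, N9, C7 and C8. C8-C7 drops to a single bond, and N6-N2 drops to a single bond. The nitro group thus stands on a ring carbon next to N6, and the methyl group on the ring carbon next to N9.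

How high is the barrier of this step? What becomes of that height when the kind of energy changes, and what becomes of it when the geometries stay and the level changes?

Any height needs a convention: energies are given in electronic energy at ωB97M-V/def2-TZVP//B3LYP-D3(BJ)/def2-SVP in the gas phase and a barrier is counted from the separated molecules, unless something else is named. The calculation finds an 18.7 kcal/mol barrier in electronic energy above the separated molecules at ωB97M-V/def2-TZVP//B3LYP-D3(BJ)/def2-SVP in the gas phase. Zero-point energy is the first addition, and with it the step has a 19.8 kcal/mol barrier in electronic energy with zero-point energy above the separated molecules at ωB97M-V/def2-TZVP//B3LYP-D3(BJ)/def2-SVP in the gas phase. Going from electronic energy to electronic energy with zero-point energy at B3LYP-D3(BJ)/def2-SVP in the gas phase raises the barrier, counted from the separated molecules, by 1.1 kcal/mol. The enthalpy of activation is the difference in enthalpy between the saddle point and the separated reactants, which adds thermal energy and the pressure-volume term to the electronic energy with zero-point energy. For this step the enthalpy gives a 19.2 kcal/mol barrier in enthalpy above the separated molecules at ωB97M-V/def2-TZVP//B3LYP-D3(BJ)/def2-SVP in the gas phase. Going from electronic energy to enthalpy at B3LYP-D3(BJ)/def2-SVP in the gas phase moves the barrier, counted from the separated molecules, by 0.5 kcal/mol: the two values count as about the same.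

Free energy in its harmonic form gives a 33.4 kcal/mol barrier in free energy (harmonic, 1 atm) above the separated molecules at ωB97M-V/def2-TZVP//B3LYP-D3(BJ)/def2-SVP in the gas phase. Going from electronic energy to free energy (harmonic, 1 atm) at B3LYP-D3(BJ)/def2-SVP in the gas phase raises the barrier, counted from the separated molecules, by 14.7 kcal/mol. With the low modes treated after Grimme, the step has a 34.0 kcal/mol barrier in free energy (low modes after Grimme, 1 atm) above the separated molecules at ωB97M-V/def2-TZVP//B3LYP-D3(BJ)/def2-SVP in the gas phase. Going from electronic energy to free energy (low modes after Grimme, 1 atm) at B3LYP-D3(BJ)/def2-SVP in the gas phase raises the barrier, counted from the separated molecules, by 15.3 kcal/mol. The other standard state gives a 31.5 kcal/mol barrier in free energy (harmonic, 1 M) above the separated molecules at ωB97M-V/def2-TZVP//B3LYP-D3(BJ)/def2-SVP in the gas phase. Going from electronic energy to free energy (harmonic, 1 M) at B3LYP-D3(BJ)/def2-SVP in the gas phase raises the barrier, counted from the separated molecules, by 12.8 kcal/mol. Combined with the Grimme treatment, that standard state gives a 32.1 kcal/mol barrier in free energy (low modes after Grimme, 1 M) above the separated molecules at ωB97M-V/def2-TZVP//B3LYP-D3(BJ)/def2-SVP in the gas phase. Going from electronic energy to free energy (low modes after Grimme, 1 M) at B3LYP-D3(BJ)/def2-SVP in the gas phase raises the barrier, counted from the separated molecules, by 13.4 kcal/mol.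

Now the levels, on unchanged structures. With the saddle point and the minima on both sides kept as optimised at B3LYP-D3(BJ)/def2-SVP, the barrier in electronic energy above the separated molecules in the gas phase comes to 12.4 kcal/mol at B3LYP-D3(BJ)/def2-SVP, 16.9 kcal/mol at M06-2X/6-311+G(d,p), 15.3 kcal/mol at M06-2X/6-31G(d), 21.5 kcal/mol at ωB97X-D/def2-TZVP and 18.7 kcal/mol at ωB97M-V/def2-TZVP. Taken one at a time, going from B3LYP-D3(BJ)/def2-SVP to M06-2X/6-31G(d)//B3LYP-D3(BJ)/def2-SVP, in electronic energy in the gas phase, raises the barrier, counted from the separated molecules, by 2.9 kcal/mol. In the same way, going from B3LYP-D3(BJ)/def2-SVP to M06-2X/6-311+G(d,p)//B3LYP-D3(BJ)/def2-SVP, in electronic energy in the gas phase, raises the barrier, counted from the separated molecules, by 4.5 kcal/mol. Likewise, going from B3LYP-D3(BJ)/def2-SVP to ωB97X-D/def2-TZVP//B3LYP-D3(BJ)/def2-SVP, in electronic energy in the gas phase, raises the barrier, counted from the separated molecules, by 9.1 kcal/mol.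

Where does the step lead? The step has a reaction energy that comes to -22.3 kcal/mol in electronic energy between the minima at the two ends of the path at B3LYP-D3(BJ)/def2-SVP in the gas phase. The path has a reaction energy that comes to -28.9 kcal/mol in electronic energy between the minima at the two ends of the path at ωB97M-V/def2-TZVP//B3LYP-D3(BJ)/def2-SVP in the gas phase.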